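`CC(=O)[CH:1]=[N+:4]=[N-:9].FC(F)(F)[C:3]#[CH:5]`

Let us start with the bonds, colleagues. C1-C3 forms and N9-C5 forms; those are the two new bonds. Here are the two reactants, with the labels on the reacting atoms: `CC(=O)[CH:1]=[N+:4]=[N-:9]` and `FC(F)(F)[C:3]#[CH:5]`. In the diazo compound, C1 carries the acetyl group and a hydrogen, and it is joined to N4, which bears the formal positive charge; N9, at the end of the chain, bears the formal negative charge. In the alkyne, C3 carries the trifluoromethyl group and C5 carries a hydrogen.

Now we draw the product, `CC(=O)[C@@H:1]1[N:4]=[N:9][CH:5]=[C:3]1C(F)(F)F`. C1-N4 drops to a single bond there. C3-C5, a triple bond in the alkyne, is drawn as a double bond in the product. The formal charges on the two nitrogen atoms are gone, and the trifluoromethyl group ends up on the carbon next to the one that carries the acetyl group. At the saddle point the reacting atoms C1, N4, N9, C5 and C3 form a ring of five atoms, and the acetyl carbonyl group is s-cis to the reacting C1-N4 double bond.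

The saddle point and the minima on both sides are optimised at B3LYP-D3(BJ)/def2-SVP in the gas phase. Every other level we write on the board is a single point on those structures. What stays open? How high is the climb from the two separate molecules to this saddle point, and how far does the answer differ once the level is changed?

Before any energy goes on the board, our convention: what follows is electronic energy at B3LYP-D3(BJ)/def2-SVP in the gas phase wherever nothing else is named, with each barrier counted from the separated molecules.

We take the shifts first, level by level, in the order of their names. For the level nearest in name, the calculation finds that in electronic energy in the gas phase, the change from B3LYP-D3(BJ)/def2-SVP to B3LYP/6-31G(d)//B3LYP-D3(BJ)/def2-SVP raises the barrier, counted from the separated molecules, by 5.5 kcal/mol. Next on our list, in electronic energy in the gas phase, the change from B3LYP-D3(BJ)/def2-SVP to PBE0-D3(BJ)/def2-SVP//B3LYP-D3(BJ)/def2-SVP moves the barrier, counted from the separated molecules, by 0.6 kcal/mol, which counts as about the same. Then the two levels that share a name up to the basis set: in electronic energy in the gas phase, the change from B3LYP-D3(BJ)/def2-SVP to M06-2X/6-311+G(d,p)//B3LYP-D3(BJ)/def2-SVP raises the barrier, counted from the separated molecules, by 3.7 kcal/mol. With the other basis set, in electronic energy in the gas phase, the change from B3LYP-D3(BJ)/def2-SVP to M06-2X/def2-TZVP//B3LYP-D3(BJ)/def2-SVP raises the barrier, counted from the separated molecules, by 6.2 kcal/mol. For the remaining level, in electronic energy in the gas phase, the change from B3LYP-D3(BJ)/def2-SVP to ωB97X-D/6-311+G(d,p)//B3LYP-D3(BJ)/def2-SVP raises the barrier, counted from the separated molecules, by 5.4 kcal/mol.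

Now the barriers themselves, in the same order. At the geometry's own level we have a barrier in electronic energy above the separated molecules at B3LYP-D3(BJ)/def2-SVP in the gas phase that comes to 11.2 kcal/mol. Beside it we write a barrier in electronic energy above the separated molecules at B3LYP/6-31G(d)//B3LYP-D3(BJ)/def2-SVP in the gas phase that comes to 16.7 kcal/mol. Then comes a barrier in electronic energy above the separated molecules at PBE0-D3(BJ)/def2-SVP//B3LYP-D3(BJ)/def2-SVP in the gas phase that comes to 10.6 kcal/mol. The next line of the board holds a barrier in electronic energy above the separated molecules at M06-2X/6-311+G(d,p)//B3LYP-D3(BJ)/def2-SVP in the gas phase that comes to 14.8 kcal/mol. Under it stands a barrier in electronic energy above the separated molecules at M06-2X/def2-TZVP//B3LYP-D3(BJ)/def2-SVP in the gas phase that comes to 17.4 kcal/mol. The column closes with a barrier in electronic energy above the separated molecules at ωB97X-D/6-311+G(d,p)//B3LYP-D3(BJ)/def2-SVP in the gas phase that comes to 16.5 kcal/mol.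

And what does the ring closure give back, from the two separate reactants to the product? The computed answer at the geometry's own level is a reaction energy in electronic energy between the separate, relaxed molecules of the two sides at B3LYP-D3(BJ)/def2-SVP in the gas phase that comes to -50.3 kcal/mol. The second entry is a reaction energy in electronic energy between the separate, relaxed molecules of the two sides at B3LYP/6-31G(d)//B3LYP-D3(BJ)/def2-SVP in the gas phase that comes to -46.7 kcal/mol. Third, we note a reaction energy in electronic energy between the separate, relaxed molecules of the two sides at PBE0-D3(BJ)/def2-SVP//B3LYP-D3(BJ)/def2-SVP in the gas phase that comes to -58.8 kcal/mol. After that we have a reaction energy in electronic energy between the separate, relaxed molecules of the two sides at M06-2X/6-311+G(d,p)//B3LYP-D3(BJ)/def2-SVP in the gas phase that comes to -49.0 kcal/mol. Then we write a reaction energy in electronic energy between the separate, relaxed molecules of the two sides at M06-2X/def2-TZVP//B3LYP-D3(BJ)/def2-SVP in the gas phase that comes to -46.2 kcal/mol. The board ends with a reaction energy in electronic energy between the separate, relaxed molecules of the two sides at ωB97X-D/6-311+G(d,p)//B3LYP-D3(BJ)/def2-SVP in the gas phase that comes to -51.5 kcal/mol.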